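Start with the drawings, as you would at the bench with two alkenes in hand. In `[CH2:9]=[C:6](C)Oc1ccccc1` the carbon C6 carries a methyl group and a phenoxy group, with its oxygen bonded straight to C6, and C9 at the other end of the double bond is a bare methylene. In `[CH2:9]=[C:6](C)C(OC)OC` the same C6 carries the same methyl group and a dimethoxymethyl group, whose two oxygens sit one carbon further out. Both alkenes meet the same dipole, `[CH2:5]=[NH+:2][CH2-:7]`, with methylene ends C5 and C7 on N2. The phenoxy member is drawn as `[CH2:5]=[NH+:2][CH2-:7].C[C:6](Oc1ccccc1)=[CH2:9]>>C[C@@:6]1(Oc2ccccc2)[CH2:7][NH:2][CH2:5][CH2:9]1`, and the dimethoxymethyl member as `[CH2:5]=[NH+:2][CH2-:7].COC(OC)[C:6](C)=[CH2:9]>>COC(OC)[C@:6]1(C)[CH2:7][NH:2][CH2:5][CH2:9]1`. The one change sits on C6, an atom that gains a bond. Two bonds form: C5-C9 and C7-C6. C9-C6 drops to a single bond, C5-N2 drops to a single bond too, and the product is a five-membered ring.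

What should that swap do? The forecaster reasoned that the ends of the dipole would be nucleophilic and that the barrier would hang mainly on how well the alkene would accept electrons. The forecaster expected the oxygen on C6 in the phenoxy member to push electron density into the double bond and to weaken the key orbital contact with the dipole. It reasoned that the two oxygens of the dimethoxymethyl group would act inductively from one carbon away and would leave the alkene slightly poorer in electrons. It thought that one of those oxygens would sit near the hydrogen on N2 and steady the transition state. The forecaster concluded that the dimethoxymethyl member would have the lower barrier, and that the loss of donor conjugation with the added contact would make up the gap.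

The level is ωB97M-V/def2-TZVP//B3LYP-D3(BJ)/def2-SVP in the gas phase, the energies are given in electronic energy and a barrier is counted from the separated molecules, unless something else is named. On the two barriers, the blind forecast that the dimethoxymethyl member would have the lower barrier holds: the barrier in electronic energy above the separated molecules at ωB97M-V/def2-TZVP//B3LYP-D3(BJ)/def2-SVP in the gas phase for the phenoxy member, 4.3 kcal/mol, is higher than that for the dimethoxymethyl member, -0.4 kcal/mol. The blind forecast of 3.0 kcal/mol for the gap by which the dimethoxymethyl member would lie below the other, both barriers taken in electronic energy above the separated molecules at ωB97M-V/def2-TZVP//B3LYP-D3(BJ)/def2-SVP in the gas phase, came out 1.7 kcal/mol too small, which counts as a hit. Set side by side, the barrier in electronic energy above the separated molecules at ωB97M-V/def2-TZVP//B3LYP-D3(BJ)/def2-SVP in the gas phase of the phenoxy member lies 4.7 kcal/mol above that of the dimethoxymethyl member. For a second look at the two barriers, the barrier in electronic energy above the separated molecules at B3LYP-D3(BJ)/def2-SVP in the gas phase for the phenoxy member, 1.1 kcal/mol, is higher than that for the dimethoxymethyl member, -3.0 kcal/mol.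

Now the transition states, where the two new bonds are still long. The phenoxy member shows 2.47 Å for C5-C9 and 2.46 Å for C7-C6 at the transition state of the phenoxy member. The dimethoxymethyl member shows 2.49 Å for C5-C9 and 2.52 Å for C7-C6 at the transition state of the dimethoxymethyl member. Bond orders are Wiberg bond orders in the IAO basis, at B3LYP-D3(BJ)/def2-SVP. C5-C9 and C7-C6 are about equally far along at the transition state of the phenoxy member, and C5-C9 and C7-C6 are about equally far along at the transition state of the dimethoxymethyl member. The transition state is early in both members. The two members are about the same in the C5-C9 distance, the mean share of their change in bond order that the two forming bonds have made and the synchronicity, all at the transition state.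

At the far end of the step, with the ring closed, the reaction energy in electronic energy between the separate, relaxed molecules of the two sides at ωB97M-V/def2-TZVP//B3LYP-D3(BJ)/def2-SVP in the gas phase for the dimethoxymethyl member, -72.5 kcal/mol, is lower than that for the phenoxy member, -69.1 kcal/mol.

That leaves the bond on the carbon that carries the group. C7-C6 at the transition state of the dimethoxymethyl member, 2.52 Å, is longer than that bond at the transition state of the phenoxy member, 2.46 Å. And the C7-C6 distance, how does it go with the barrier in this pair?

In this pair the lower barrier in electronic energy above the separated molecules at ωB97M-V/def2-TZVP//B3LYP-D3(BJ)/def2-SVP in the gas phase goes with the longer C7-C6 distance at the transition state.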